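Before any number, what does the drawing settle? The reaction as drawn is `C=C[C:4](C(=O)OC)=[N+:9]=[N-:5].C[C:2]#[C:1]C(F)(F)F>>C=C[C@@:4]1(C(=O)OC)[N:9]=[N:5][C:1](C(F)(F)F)=[C:2]1C`. C4 bears a vinyl arm and the ester group, and N5 is the terminal nitrogen of the diazo unit. The alkyne carbon C2 bears a methyl group, and C1 bears the group that varies. C4-C2 forms and N5-C1 forms, and a five-membered ring closes. The diazo partner `C=CC(=[N+]=[N-])C(=O)OC` stays the same in both reactions. Its alkyne is `C[C:2]#[C:1]C(F)(F)F` in the trifluoromethyl member and `C[C:2]#[C:1]OC` in the methoxy member. The change sits directly on C1, an atom that gains a bond, and next to C2, which gains the other.

What should such a change do? From the structures one would expect C4 to act as the nucleophilic end of the diazo unit. The forecaster reasoned that the trifluoromethyl group would lower the alkyne's empty orbital and make C2 the electrophilic site. It reasoned that the methoxy oxygen would push electron density onto C2 and make the alkyne a poor acceptor. The forecaster expected the trifluoromethyl member to have the lower barrier and guessed a definite gap between the two.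

The setting, unless another is named: electronic energy, ωB97M-V/def2-TZVP//B3LYP-D3(BJ)/def2-SVP, the gas phase, with a barrier measured from the separated molecules. On the order of the two members, the blind forecast that the trifluoromethyl member would have the lower barrier holds: the barrier in electronic energy above the separated molecules at ωB97M-V/def2-TZVP//B3LYP-D3(BJ)/def2-SVP in the gas phase for the trifluoromethyl member, 17.8 kcal/mol, is lower than that for the methoxy member, 22.4 kcal/mol. How wide is the gap between them? In the calculation, the barrier in electronic energy above the separated molecules at ωB97M-V/def2-TZVP//B3LYP-D3(BJ)/def2-SVP in the gas phase of the methoxy member lies 4.6 kcal/mol above that of the trifluoromethyl member. The blind forecast of 7.0 kcal/mol for the gap by which the trifluoromethyl member would lie below the other, both barriers taken in electronic energy above the separated molecules at ωB97M-V/def2-TZVP//B3LYP-D3(BJ)/def2-SVP in the gas phase, came out 2.4 kcal/mol too large.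

What has to be known now is what each transition state looks like. By bond order is meant the Wiberg bond order in the IAO basis, by charge the IAO charge, at B3LYP-D3(BJ)/def2-SVP. The transition state is early in both members. The change sits on C1. The bond to ask about is N5-C1. The two members are about the same in the N5-C1 distance and the charge on C4, all at the transition state. The other forming bond is C4-C2, at the carbon beside the varied group. Here C4-C2 at the transition state of the methoxy member, 2.37 Å, is longer than that bond at the transition state of the trifluoromethyl member, 2.32 Å. How do the two bonds stand to each other in the methoxy member? N5-C1 and C4-C2 are about equally far along at the transition state of the methoxy member.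

What charge sits on the two alkyne carbons? At C1, the charge on C1 at the transition state of the methoxy member, 0.10 e, is more positive than that at the transition state of the trifluoromethyl member, -0.15 e. At C2, the charge on C2 at the transition state of the methoxy member, -0.11 e, is more negative than that at the transition state of the trifluoromethyl member, 0.01 e. Where does each step end? The reaction energy in electronic energy between the separate, relaxed molecules of the two sides at ωB97M-V/def2-TZVP//B3LYP-D3(BJ)/def2-SVP in the gas phase for the trifluoromethyl member, -44.2 kcal/mol, is higher than that for the methoxy member, -52.8 kcal/mol.

One reacting atom remains: N5, the nitrogen that meets C1. The charge on N5 at the transition state of the trifluoromethyl member, -0.03 e, is more positive than that at the transition state of the methoxy member, -0.08 e. How does the charge on N5 at the transition state go with the barrier in this pair?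

In this pair the lower barrier in electronic energy above the separated molecules at ωB97M-V/def2-TZVP//B3LYP-D3(BJ)/def2-SVP in the gas phase goes with the less negative charge on N5 at the transition state.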